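Exam question: follow the reaction `Cc1ccc([N:4]=[N+:9]=[N-:6])cc1.Br[C:8]#[CH:3]>>Cc1ccc(-[n:4]2[n:9][n:6][c:8](Br)[cH:3]2)cc1` along its path, from the reactant end to the product end, and state where the transition state lies and how high the barrier is.

At the reactant end the drawing shows two separate molecules, with every bond as written. The azide `Cc1ccc([N:4]=[N+:9]=[N-:6])cc1` has a chain of three nitrogens: N4 is bonded to the aromatic ring, which carries a methyl group in the para position, N9 in the middle bears the formal positive charge, and the terminal atom N6 bears the formal negative charge. The alkyne `Br[C:8]#[CH:3]` has a triple bond between C3 and C8; C8 carries the bromine and C3 the hydrogen. Comparing the two sides of the arrow, N4 must bond to C3 and N6 must bond to C8, so each terminal nitrogen of the chain ends up on one alkyne carbon. In the product `Cc1ccc(-[n:4]2[n:9][n:6][c:8](Br)[cH:3]2)cc1`, bromine stays on C8 and hydrogen on C3, and the aryl group stays on N4. Its new ring has five members, three nitrogens and two carbons. Two bonds form, N4-C3 and N6-C8, and no bond is drawn as breaking. N9-N6 and C3-C8 are ring bonds in the drawn product.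

The step drawn here, read from left to right, is a 1,3-dipolar cycloaddition of an azide to an alkyne. The path has a single stage.

Throughout, energies are given in electronic energy at B3LYP-D3(BJ)/def2-SVP in the gas phase and a barrier is counted from the complex of the two partners, unless something else is named. Here bond orders are Wiberg bond orders in the IAO basis.

The atoms to read along the climb are N4 with C3 and N6 with C8. Once 26% of the stretch of the path in which the bonds change lies behind, the electronic energy at B3LYP-D3(BJ)/def2-SVP in the gas phase has come to 19.9 kcal/mol above the complex of the two partners; N4-C3 measures 2.22 Å (bond order 0.23), N6-C8 measures 2.26 Å (0.24).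

Where does the transition state lie? The transition state lies at 29% of the stretch of the path in which the bonds change.

How high is the barrier? The calculation finds a 20.1 kcal/mol barrier in electronic energy above the complex of the two partners at B3LYP-D3(BJ)/def2-SVP in the gas phase. Beside it stands a 24.1 kcal/mol barrier in electronic energy above the complex of the two partners at ωB97M-V/def2-TZVP//B3LYP-D3(BJ)/def2-SVP in the gas phase.

How far have the two forming bonds come at that point? The two forming bonds have made 21% of their change in bond order at the transition state, on average: by that measure (under 40% early, over 60% late) it is early; where it lies on the way, in per cent of the stretch, is another measure.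

Beyond the transition state, N4-C3 and N6-C8 are again the bonds to read. Once 76% of the stretch of the path in which the bonds change lies behind, the electronic energy at B3LYP-D3(BJ)/def2-SVP in the gas phase has come to 19.1 kcal/mol below the complex of the two partners; N4-C3 measures 1.72 Å (bond order 0.89), N6-C8 measures 1.62 Å (0.97).

From the point at 76% of that stretch the energy has 50.7 kcal/mol yet to fall to the minimum at the product end of the path. The step has a -69.8 kcal/mol reaction energy in electronic energy between the minima at the two ends of the path at B3LYP-D3(BJ)/def2-SVP in the gas phase.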